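Question: what does the step below make of its two molecules, bond by bond, and what margin belongs on a further step of its class?

Answer: in `C[C:7](C)=[S+:8][O-:9].O=[N+]([O-])c1ccc([C:3]#[CH:6])cc1>>C[C:7]1(C)[S:8][O:9][CH:6]=[C:3]1c1ccc([N+](=O)[O-])cc1`, two methyl groups sit on C7, a benzene ring with a nitro group para to the alkyne sits on C3, and a hydrogen sits on C6. S8, bonded to C7 and O9, carries the formal plus charge, and O9, bonded to S8 alone, carries the formal minus charge.

The step drawn here, read from left to right, is a 1,3-dipolar cycloaddition of a sulfine (a thiocarbonyl oxide) to an alkyne.

The left side holds the sulfine `C[C:7](C)=[S+:8][O-:9]`, whose three-atom chain of C7, S8 and O9 ends at a carbon and at an oxygen, and the terminal alkyne `[CH:6]#[C:3]c1ccc([N+](=O)[O-])cc1`, whose triple bond joins C3 and C6. The right side holds one neutral molecule, `C[C:7]1(C)[S:8][O:9][CH:6]=[C:3]1c1ccc([N+](=O)[O-])cc1`, built on a five-membered ring of C7, S8, O9, C6 and C3. Two bonds form. C7-C3 joins the sulfine carbon to the alkyne carbon that bears the nitrophenyl ring, and O9-C6 joins the sulfine oxygen to the alkyne carbon that bears the hydrogen. C7-S8 drops to a single bond, and C3-C6, triple on the left, stands as a double bond in the ring. The formal charges on S8 and O9 have no counterpart on the right. In the product, C7 has four neighbours: its two methyl groups, S8 and C3. C3 has the nitrophenyl ring, C7 and C6 as neighbours, and C6 has its hydrogen, O9 and C3.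

The comparison is of electronic energies in the gas phase; only the level of the energy changes: the geometries are those of B3LYP-D3(BJ)/def2-SVP; reaction energies are differences between the separate, relaxed molecules of the two sides. From B3LYP/def2-SVP to B3LYP-D3(BJ)/def2-SVP this step's reaction energy goes from -48.2 kcal/mol to -57.6 kcal/mol: the reaction energy shifts by -9.4 kcal/mol. For this class (679 counted steps), the same change of level shifts the reaction energy by -8.7 kcal/mol in the median, by -10.6 kcal/mol to -6.5 kcal/mol in eight of ten; among those counted, this step lies inside that span. With a further step of this class in hand, the estimate of the reaction energy at B3LYP-D3(BJ)/def2-SVP is the value at B3LYP/def2-SVP less 8.7 kcal/mol, with a margin of 2.2 kcal/mol (how far the span above reaches from its median); the margin is on the shift between the two levels alone, not on how accurate either level is. Worked on this step, -48.2 kcal/mol less 8.7 kcal/mol makes -56.9 kcal/mol; the calculation at B3LYP-D3(BJ)/def2-SVP has -57.6 kcal/mol; 0.7 kcal/mol apart, inside the margin. The def2-SVP basis is too small for the bonds of oxidised sulfur. This step's reaction energy is better taken from ωB97M-V/def2-TZVP, which on the same geometries gives -45.6 kcal/mol.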